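Exam question: follow the step `C/[N+:4]([CH2-:5])=[CH:7]/[C:8](C)=O.CO/[CH:6]=[CH:1]/C>>CO[C@@H:6]1[CH2:5][N:4](C)[C@@H:7]([C:8](C)=O)[C@H:1]1C` from its reactant end to its product end, and state how high its barrier is.

Answer. The structures come first. In `[CH2-:5]/[N+:4](C)=[CH:7]\[C:8](C)=O` the nitrogen N4 carries a methyl group and a formal positive charge. One of its neighbours is the methylene end C5, which carries the formal negative charge, and the other is C7, a carbon with one hydrogen. C7 in turn bears an acetyl group, attached through its carbonyl carbon C8. In `C/[CH:1]=[CH:6]/OC` the double bond joins C6 and C1: C6 bears a methoxy group, and C1 bears a methyl group.

As drawn, from left to right, this step is a 1,3-dipolar cycloaddition of an azomethine ylide to an alkene.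

Reading the labels across the arrow, two bonds form, C7-C1 and C5-C6. C1-C6 and N4-C7 each drop to a single bond. The product as drawn holds a five-membered ring with one nitrogen atom, and the acetyl group, the methoxy group and both methyl groups sit on that ring. The transition state on the path calculated here is exo, the reference group being the methyl group on the alkene, and has the carbonyl group at C8 s-cis to the reacting N4-C7 double bond.

One convention comes next: what follows is electronic energy at B3LYP-D3(BJ)/def2-SVP in the gas phase, with each barrier counted from the complex of the two partners, wherever nothing else is named. Bond orders are Wiberg bond orders in the IAO basis.

Look at C7-C1 and C5-C6: once 1% of the stretch of the path in which the bonds change lies behind, the electronic energy at B3LYP-D3(BJ)/def2-SVP in the gas phase has come to 3.8 kcal/mol above the complex of the two partners; C7-C1 measures 2.96 Å (bond order 0.04), C5-C6 measures 2.73 Å (0.06).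

Where does the transition state lie on this path? 37% of the stretch of the path in which the bonds change lies before the transition state. How high is it? The calculation has an 11.7 kcal/mol barrier above the complex of the two partners, in electronic energy at B3LYP-D3(BJ)/def2-SVP in the gas phase. Beside it stands a 15.0 kcal/mol barrier above the complex of the two partners, in electronic energy at ωB97M-V/def2-TZVP//B3LYP-D3(BJ)/def2-SVP in the gas phase.

How far have the bond changes come at that point? Judged by how far the bond changes have come at the transition state, 34% on average (under 40% early, over 60% late), the transition state is early; the per cent of the stretch says where it lies on the way, which is another measure. Of the two bonds C7-C1 and C5-C6, which has come further at the transition state? At the transition state, C5-C6 is further along than C7-C1. And do the two bonds change together or one after the other? Along the path C7-C1 lags behind C5-C6. At what point has each of them made half of its change? C5-C6 has made half of its change by 40% of the stretch of the path in which the bonds change, and C7-C1 has made half of its change by 62% of that stretch. The path runs in one stage.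

Now C7-C1 and C5-C6 once more: once 49% of the stretch of the path in which the bonds change lies behind, the electronic energy at B3LYP-D3(BJ)/def2-SVP in the gas phase has come to 8.2 kcal/mol above the complex of the two partners; C7-C1 measures 2.53 Å (bond order 0.35), C5-C6 measures 1.89 Å (0.67).

The path goes on beyond the point at 49% of that stretch: the energy there is still 44.7 kcal/mol above the minimum at the product end of the path. The path carries a reaction energy of -36.5 kcal/mol between the minima at the two ends of the path, in electronic energy at B3LYP-D3(BJ)/def2-SVP in the gas phase. B3LYP-D3(BJ)/def2-SVP puts this step's reaction energy too high: on the same geometries ωB97M-V/def2-TZVP gives -45.6 kcal/mol.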